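Both reactions start from the same alkyne, `[CH:9]#[C:3]COC(F)(F)F`, whose terminal carbon is C9 and whose internal carbon C3 carries a methylene with a trifluoromethoxy group. Its partner is an azide, either `N#CCN=[N+]=[N-]` in the cyanomethyl member or `CS(=O)(=O)N=[N+]=[N-]` in the methylsulfonyl member. The reaction as drawn for the cyanomethyl member is `N#CC[N:1]=[N+:7]=[N-:5].FC(F)(F)OC[C:3]#[CH:9]>>N#CC[n:1]1[n:7][n:5][c:3](COC(F)(F)F)[cH:9]1`. N1-C9 forms and N5-C3 forms, and the azide chain of N1, N7 and N5 ends up with C3 and C9 in the triazole ring of the product. The one varied group sits on N1, an atom that gains a bond. In the cyanomethyl member a methylene stands between N1 and the cyano group; in the methylsulfonyl member sulfur is bonded directly to N1.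

From these structures the forecaster reasoned that the cyano group would act only weakly through one saturated carbon. The forecaster argued that a sulfonyl group on N1 itself would withdraw strongly and would leave the azide markedly more electron-poor. It reasoned that the empty frontier orbital of that azide would sit lower and would interact more strongly with the filled orbital of the alkyne. A sulfonyl azide should also need less distortion to reach the bent geometry of the transition state. The forecaster expected the methylsulfonyl member to have the lower barrier, and it guessed a size for the gap. Unless something else is named, an energy here is an electronic energy at ωB97M-V/def2-TZVP on geometries from B3LYP-D3(BJ)/def2-SVP in the gas phase and a barrier is counted from the separated molecules. The blind forecast that the methylsulfonyl member would have the lower barrier does not hold: the barrier in electronic energy above the separated molecules at ωB97M-V/def2-TZVP//B3LYP-D3(BJ)/def2-SVP in the gas phase for the cyanomethyl member, 17.2 kcal/mol, is lower than that for the methylsulfonyl member, 19.5 kcal/mol. As to the size of the gap, the blind forecast of 2.5 kcal/mol for the gap by which the methylsulfonyl member would lie below the other, both barriers taken in electronic energy above the separated molecules at ωB97M-V/def2-TZVP//B3LYP-D3(BJ)/def2-SVP in the gas phase, came out 4.8 kcal/mol too large. Between the two members, the barrier in electronic energy above the separated molecules at ωB97M-V/def2-TZVP//B3LYP-D3(BJ)/def2-SVP in the gas phase of the methylsulfonyl member lies 2.3 kcal/mol above that of the cyanomethyl member. Beside that gap stands a second comparison of the two barriers: the barrier in electronic energy above the separated molecules at B3LYP-D3(BJ)/def2-SVP in the gas phase for the methylsulfonyl member, 13.0 kcal/mol, is higher than that for the cyanomethyl member, 11.5 kcal/mol.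

Each transition state now has to be read bond by bond. The varied group stands on N1. The next bond to ask about is N1-C9, the bond that N1 itself gains. In the calculation, N1-C9 at the transition state of the methylsulfonyl member, 2.12 Å, is shorter than that bond at the transition state of the cyanomethyl member, 2.19 Å. The other new bond, N5-C3, lies at the opposite end of the azide chain from the varied group. How far the two bonds have come needs a measure: the bond orders are of Wiberg's kind, in the IAO basis, at B3LYP-D3(BJ)/def2-SVP. For N5-C3 and for the progress of the two new bonds, the two members are about the same in the N5-C3 distance, the mean share of their change in bond order that the two forming bonds have made and the synchronicity, all at the transition state. Within the methylsulfonyl transition state the two distances compare directly: N1-C9 at the transition state of the methylsulfonyl member, 2.12 Å, is shorter than N5-C3, 2.23 Å. As for progress within each member, N1-C9 and N5-C3 are about equally far along at the transition state of the cyanomethyl member, and N1-C9 and N5-C3 are about equally far along at the transition state of the methylsulfonyl member. Along the path as a whole, the transition state is early in both members. At the product end of the step, the reaction energy in electronic energy between the separate, relaxed molecules of the two sides at ωB97M-V/def2-TZVP//B3LYP-D3(BJ)/def2-SVP in the gas phase for the methylsulfonyl member, -68.1 kcal/mol, is higher than that for the cyanomethyl member, -76.1 kcal/mol.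

Does the N1-C9 distance at the transition state go along with the barrier here?

In this pair the lower barrier in electronic energy above the separated molecules at ωB97M-V/def2-TZVP//B3LYP-D3(BJ)/def2-SVP in the gas phase goes with the longer N1-C9 distance at the transition state.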